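`FC(F)[C:1]#[N+:3][S-:2].FC(F)(F)/[N:7]=[CH:5]/c1ccccc1`

The bonds we have to make are C1-C5 and S2-N7, and we read them off the reaction as drawn, `FC(F)[C:1]#[N+:3][S-:2].FC(F)(F)/[N:7]=[CH:5]/c1ccccc1>>FC(F)[C:1]1=[N:3][S:2][N:7](C(F)(F)F)[C@@H:5]1c1ccccc1`. None has to break outright. On the left, the chain runs C1, N3, S2, with a formal positive charge on N3 and a formal negative charge on S2. C1 carries the difluoromethyl group. In the imine, C5 carries the phenyl group and a hydrogen, and N7 carries the trifluoromethyl group. So the carbon end of the chain meets the carbon of the imine, and the sulfur end meets the imine nitrogen. C1-N3 is drawn triple on the left and double on the right. C5-N7 drops to a single bond. The atoms C1, N3, S2, N7 and C5 then stand in a five-membered ring, with S2 bonded to N3 and to N7.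

As drawn, from left to right, this step is a 1,3-dipolar cycloaddition of a nitrile sulfide to an imine. This way round is computed here as a rival to the other one; whether partners of these two kinds take it in an experiment is not said here.

Three questions go up beside the drawing. How high is the saddle point above the two separated molecules? How far does that number differ from one level to another? What energy separates the two sides of the reaction?

The saddle point and the minima on both sides are optimised at B3LYP-D3(BJ)/def2-SVP in the gas phase, and every other level we use is a single point on those geometries. Before any energy goes on the board, we fix how we count: barriers are counted from the separated molecules; unless something else is named they are given in electronic energy, in the gas phase, at B3LYP-D3(BJ)/def2-SVP.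

We begin with the shifts, and we take the levels one functional after another. Set against B3LYP-D3(BJ)/def2-SVP, ωB97M-V/def2-TZVP//B3LYP-D3(BJ)/def2-SVP raises the barrier, counted from the separated molecules, by 4.9 kcal/mol, both in electronic energy in the gas phase. We keep the same basis set for the next line. Set against B3LYP-D3(BJ)/def2-SVP, ωB97X-D/def2-TZVP//B3LYP-D3(BJ)/def2-SVP raises the barrier, counted from the separated molecules, by 8.4 kcal/mol, both in electronic energy in the gas phase.

Now we write up the barriers themselves, in that same order, with the level of the optimisation at the head of the line. The barrier in electronic energy above the separated molecules in the gas phase, always with the saddle point and the minima on both sides as optimised at B3LYP-D3(BJ)/def2-SVP, comes to 4.3 kcal/mol at B3LYP-D3(BJ)/def2-SVP, 3.2 kcal/mol at PBE0-D3(BJ)/def2-SVP, 9.2 kcal/mol at ωB97M-V/def2-TZVP and 12.7 kcal/mol at ωB97X-D/def2-TZVP.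

That leaves our third question, the energy between the two sides of the reaction. We keep the levels in the same order. The calculation opens this line with a reaction energy of -30.9 kcal/mol in electronic energy between the separate, relaxed molecules of the two sides at B3LYP-D3(BJ)/def2-SVP in the gas phase. Beside it we write a reaction energy of -39.0 kcal/mol in electronic energy between the separate, relaxed molecules of the two sides at PBE0-D3(BJ)/def2-SVP//B3LYP-D3(BJ)/def2-SVP in the gas phase. Next comes a reaction energy of -40.6 kcal/mol in electronic energy between the separate, relaxed molecules of the two sides at ωB97M-V/def2-TZVP//B3LYP-D3(BJ)/def2-SVP in the gas phase. The line closes with a reaction energy of -35.0 kcal/mol in electronic energy between the separate, relaxed molecules of the two sides at ωB97X-D/def2-TZVP//B3LYP-D3(BJ)/def2-SVP in the gas phase.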